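`Cl[C:6]([CH:1]=[CH2:8])=[CH2:9].c1coc(C[CH:5]=[O:4])c1`

Notes on this step, for later. C6 carries the chlorine and is double-bonded to C9, and its other carbon neighbour, C1, is double-bonded to C8. In the second molecule C5 is the aldehyde carbon, double-bonded to O4, and a methylene joins C5 to a furan ring.

The reaction as drawn: `Cl[C:6]([CH:1]=[CH2:8])=[CH2:9].c1coc(C[CH:5]=[O:4])c1>>Cl[C:6]1=[CH:1][CH2:8][O:4][C@H:5](Cc2ccco2)[CH2:9]1`

As drawn, from left to right, this step is a hetero-Diels-Alder reaction of a diene with a heterodienophile.

Reading the drawing, C9-C5 and C8-O4 are the new bonds. C5-O4 drops to a single bond, C9-C6 drops to a single bond, C1-C8 drops to a single bond, and C6-C1 rises to a double bond. A six-membered ring closes through C6, C1, C8, O4, C5 and C9, with the chlorine staying on C6.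

The forecaster judged the aldehyde a weak partner for an uncatalysed step. It reasoned that the chain on C5 would donate mildly and would pull no electron density from the carbonyl carbon. It expected the chlorine on C6 to leave the diene a little less reactive than the parent. With no acid to activate the carbonyl, the forecaster expected a barrier above that of an all-carbon addition to an activated alkene. For the overall energy, the forecaster reasoned that the step would trade two pi bonds for two new single bonds. It thought the strong carbonyl pi bond would make the gain smaller than in an all-carbon case. It expected the loss of diene conjugation to trim the gain as well.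

Now the height of the saddle point. For the energies here, the level is ωB97M-V/def2-TZVP//B3LYP-D3(BJ)/def2-SVP in the gas phase, the energies are given in electronic energy and a barrier is counted from the separated molecules, unless something else is named. The calculation finds a 22.2 kcal/mol barrier above the separated molecules, in electronic energy at ωB97M-V/def2-TZVP//B3LYP-D3(BJ)/def2-SVP in the gas phase. The blind forecast of 29.0 kcal/mol for the barrier in electronic energy above the separated molecules at ωB97M-V/def2-TZVP//B3LYP-D3(BJ)/def2-SVP in the gas phase proved 6.8 kcal/mol too high.

Next, the same saddle point in other kinds of energy. Zero-point energy comes in with a 24.3 kcal/mol barrier above the separated molecules, in electronic energy with zero-point energy at ωB97M-V/def2-TZVP//B3LYP-D3(BJ)/def2-SVP in the gas phase. Enthalpy then stands at a 23.4 kcal/mol barrier above the separated molecules, in enthalpy at ωB97M-V/def2-TZVP//B3LYP-D3(BJ)/def2-SVP in the gas phase. The step to free energy brings a 37.8 kcal/mol barrier above the separated molecules, in free energy (harmonic, 1 atm) at ωB97M-V/def2-TZVP//B3LYP-D3(BJ)/def2-SVP in the gas phase. The low-mode treatment gives a 38.5 kcal/mol barrier above the separated molecules, in free energy (low modes after Grimme, 1 atm) at ωB97M-V/def2-TZVP//B3LYP-D3(BJ)/def2-SVP in the gas phase.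

The standard state of a free energy for dissolved molecules is the reference concentration at which each species is counted, a molarity of unity in place of a pressure. On that footing the harmonic treatment leaves a 35.9 kcal/mol barrier above the separated molecules, in free energy (harmonic, 1 M) at ωB97M-V/def2-TZVP//B3LYP-D3(BJ)/def2-SVP in the gas phase. The low-mode treatment there comes to a 36.6 kcal/mol barrier above the separated molecules, in free energy (low modes after Grimme, 1 M) at ωB97M-V/def2-TZVP//B3LYP-D3(BJ)/def2-SVP in the gas phase.

Now where the step leads. The path closes on a reaction energy that comes to -25.7 kcal/mol between the minima at the two ends of the path, in electronic energy at ωB97M-V/def2-TZVP//B3LYP-D3(BJ)/def2-SVP in the gas phase. The geometry method has a reaction energy that comes to -23.3 kcal/mol between the minima at the two ends of the path, in electronic energy at B3LYP-D3(BJ)/def2-SVP in the gas phase. The two sides show a reaction energy that comes to -30.8 kcal/mol between the separate, relaxed molecules of the two sides, in electronic energy at ωB97M-V/def2-TZVP//B3LYP-D3(BJ)/def2-SVP in the gas phase. The blind forecast of -16.0 kcal/mol for the reaction energy in electronic energy between the separate, relaxed molecules of the two sides at ωB97M-V/def2-TZVP//B3LYP-D3(BJ)/def2-SVP in the gas phase proved 14.8 kcal/mol too high.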